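In `C[CH2:3][O:9][C:8](=O)[N:7](N)N` the methylene carbon C3 carries a methyl group and is bonded to the ester oxygen O9. O9 is bonded to the carbonyl carbon C8, which also holds a doubly bonded oxygen and the nitrogen N7. N7 in turn bears two amino groups.

What must happen for `CCN(N)N` and `O=C=O` to come out of this chain? The whole step is `C[CH2:3][O:9][C:8](=O)[N:7](N)N>>C[CH2:3][N:7](N)N.O=[C:8]=[O:9]`. The ethyl group changes its partner: C3-O9 breaks and C3-N7 forms. N7-C8 breaks as well, which sets the carbonyl unit free. C8-O9, drawn single in the reactant, rises to a double bond in the product with three atoms.

What shape does the saddle point take? C3, O9, C8 and N7 stand in a row in the chain, and the new bond joins the two ends of that row. At the transition state the reacting atoms form a ring of four atoms. The geometry of this saddle point, and of the minima on both sides of it, was optimised at B3LYP-D3(BJ)/def2-SVP in the gas phase.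

How high is the climb to that ring, and how does the number depend on the level that is named with it? A convention comes ahead of any energy: energies are given in electronic energy at B3LYP-D3(BJ)/def2-SVP in the gas phase, unless something else is named, and a barrier is counted from the minimum at the reactant end of the path.

What does the geometry's own level give, and what do the others give as single points? In the calculation, with the saddle point and the minima on both sides kept as optimised at B3LYP-D3(BJ)/def2-SVP, the barrier in electronic energy above the minimum at the reactant end of the path in the gas phase comes to 56.6 kcal/mol at B3LYP-D3(BJ)/def2-SVP, 58.4 kcal/mol at B3LYP/def2-SVP, 63.1 kcal/mol at M06-2X/def2-TZVP and 58.8 kcal/mol at ωB97M-V/def2-TZVP.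

What lies at the other end of the path? At the geometry's own level the step has a -10.8 kcal/mol reaction energy in electronic energy between the minima at the two ends of the path at B3LYP-D3(BJ)/def2-SVP in the gas phase. The same method with the dispersion term left out gives a -10.4 kcal/mol reaction energy in electronic energy between the minima at the two ends of the path at B3LYP/def2-SVP//B3LYP-D3(BJ)/def2-SVP in the gas phase. The next level in the row gives a -11.6 kcal/mol reaction energy in electronic energy between the minima at the two ends of the path at M06-2X/def2-TZVP//B3LYP-D3(BJ)/def2-SVP in the gas phase. For the remaining level the result is a -13.2 kcal/mol reaction energy in electronic energy between the minima at the two ends of the path at ωB97M-V/def2-TZVP//B3LYP-D3(BJ)/def2-SVP in the gas phase.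

What does the dispersion term do to the barrier? Here, at B3LYP-D3(BJ)/def2-SVP, in electronic energy, the D3(BJ) dispersion term lowers the barrier, counted from the minimum at the reactant end of the path, by 1.8 kcal/mol.

What are the shifts of the other two levels against the geometry's own? For this saddle point, going from B3LYP-D3(BJ)/def2-SVP to M06-2X/def2-TZVP//B3LYP-D3(BJ)/def2-SVP, in electronic energy in the gas phase, raises the barrier, counted from the minimum at the reactant end of the path, by 6.5 kcal/mol. In the same way, going from B3LYP-D3(BJ)/def2-SVP to ωB97M-V/def2-TZVP//B3LYP-D3(BJ)/def2-SVP, in electronic energy in the gas phase, raises the barrier, counted from the minimum at the reactant end of the path, by 2.3 kcal/mol.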